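Question: which bonds change in `N[C@H:6]([CH:4]=O)[CH:8](O)[OH:5]>>N/[CH:6]=[CH:8]\O.O=[CH:4][OH:5]`, and what does the calculation give for the barrier of this step and of a further step of its class?

The reactant is a three-carbon chain: C6 stands in the middle and bears an amino group and a hydrogen, its neighbour C4 is the carbon of an aldehyde group, and its other neighbour C8 bears two hydroxyl groups and a hydrogen, with O5 as the oxygen of one of them. This step is classed by the bonds that change in it: a carbon-oxygen bond forms, a carbon-carbon bond breaks, a carbon-oxygen bond breaks and a carbon-carbon single bond becomes a double bond; the other members are steps that start from one molecule, taken from two public data sets and computed anew, that share this pattern. For the class it counts which bonds change and which of them share an atom, nothing else in the molecule; no member has more than 10 non-hydrogen atoms.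

The oxygen O5 is bonded to C8 in the reactant and to C4 in the product: C8-O5 breaks and C4-O5 forms. C6-C4 breaks as well, and the chain parts into two molecules. At the saddle point the reacting atoms C4, O5, C8 and C6 form a ring of four atoms. One product is an enol, in which C8-C6 rises to a double bond: C6, drawn as a stereocentre in the reactant, bears the amino group and a hydrogen, and C8 bears the second hydroxyl group and a hydrogen. The other product is formic acid, where C4 bears its carbonyl oxygen, a hydrogen and O5 as the hydroxyl group.

One level throughout, B3LYP-D3(BJ)/def2-SVP, gas phase, geometries and harmonic frequencies included; in this class one molecule passes through the saddle point; each barrier is taken from the minimum at the reactant end of the path. At absolute zero the vibrations still hold energy, the zero-point energy; its change up to the saddle point corrects the electronic barrier. This step's barrier goes from 44.4 kcal/mol in electronic energy to 42.3 kcal/mol with zero-point energy: by -2.1 kcal/mol. -3.1 kcal/mol is the median correction over 325 of the class's steps, and -4.3 kcal/mol to -2.0 kcal/mol holds four in five of them; the step told here lies inside that range. To estimate a further step of this class, take 3.1 kcal/mol off its electronic barrier and expect to be within 1.2 kcal/mol, as for at least four in five counted steps. Here: 44.4 kcal/mol less 3.1 kcal/mol leaves 41.3 kcal/mol, against 42.3 kcal/mol computed: 1.0 kcal/mol apart, inside the margin.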